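What can be read off the drawn structures? In the diene `Cl[C:1]1=[CH:8][CH:2]=[CH:3]C1`, C1 carries a chlorine and is joined to the ring methylene, which also links to C3. In the partner `C=C[CH:6]=[O:9]`, the aldehyde carbon C6 bears a vinyl group and is double-bonded to O9. Two bonds form, C1-C6 and C3-O9. C8-C2 rises to a double bond, while C1-C8, C2-C3 and C6-O9 each drop to a single bond. The product `C=C[C@H]1O[C@H]2C=C[C@]1(Cl)C2` is a bicycle with an oxygen in it. The reacting atoms form a ring of six atoms at the transition state, which is endo.

How high should the climb be? The forecaster reasoned that chlorine's lone pairs push electron density toward C3, so that C3 should pair with the carbonyl carbon. It thought that the orientation drawn, reversed against this, would cost energy. The forecaster argued that the vinyl conjugation of the carbonyl would have to be partly given up. The ready-shaped cyclic diene was expected to ease the approach.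

How much energy should be released? The forecaster reasoned that trading a strong carbonyl double bond for single bonds would repay less than in an all-carbon case.

A convention comes before any value: unless something else is named, an energy here is an electronic energy at ωB97M-V/def2-TZVP on geometries from B3LYP-D3(BJ)/def2-SVP in the gas phase, and a barrier is counted from the separated molecules. For this saddle point the calculation finds a barrier of 20.7 kcal/mol in electronic energy above the separated molecules at ωB97M-V/def2-TZVP//B3LYP-D3(BJ)/def2-SVP in the gas phase. The blind forecast of 26.0 kcal/mol for the barrier in electronic energy above the separated molecules at ωB97M-V/def2-TZVP//B3LYP-D3(BJ)/def2-SVP in the gas phase lies 5.3 kcal/mol over the calculated value. On the energy of the step, the blind forecast of -7.0 kcal/mol for the reaction energy in electronic energy between the separate, relaxed molecules of the two sides at ωB97M-V/def2-TZVP//B3LYP-D3(BJ)/def2-SVP in the gas phase lies 3.4 kcal/mol over the calculated value.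

What does the kind of energy do? With vibrations included, going from electronic energy to electronic energy with zero-point energy at B3LYP-D3(BJ)/def2-SVP in the gas phase raises the barrier, counted from the separated molecules, by 1.9 kcal/mol. Next, going from electronic energy to enthalpy at B3LYP-D3(BJ)/def2-SVP in the gas phase moves the barrier, counted from the separated molecules, by 1.0 kcal/mol, which counts as about the same. In the harmonic treatment, going from electronic energy to free energy (harmonic, 1 atm) at B3LYP-D3(BJ)/def2-SVP in the gas phase raises the barrier, counted from the separated molecules, by 15.1 kcal/mol. In the treatment after Grimme, each vibration's entropy lies between that of a harmonic oscillator and that of a free rotor, closer to the rotor the softer the vibration, while zero-point energy and enthalpy stay harmonic. With it, going from electronic energy to free energy (low modes after Grimme, 1 atm) at B3LYP-D3(BJ)/def2-SVP in the gas phase raises the barrier, counted from the separated molecules, by 15.3 kcal/mol. At the other standard state the result is a barrier of 33.9 kcal/mol in free energy (harmonic, 1 M) above the separated molecules at ωB97M-V/def2-TZVP//B3LYP-D3(BJ)/def2-SVP in the gas phase.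

What do other levels give? Keeping the structures of the saddle point and of the minima on both sides as B3LYP-D3(BJ)/def2-SVP gave them, the barrier in electronic energy above the separated molecules in the gas phase is 17.2 kcal/mol at B3LYP-D3(BJ)/def2-SVP, 25.0 kcal/mol at B3LYP/6-31G(d), 16.9 kcal/mol at B3LYP-D3(BJ)/6-31G(d), 17.5 kcal/mol at M06-2X/6-31G(d) and 20.7 kcal/mol at ωB97M-V/def2-TZVP.

And a surrounding medium? For acetonitrile, going from the gas phase to the SMD (solvation model based on density) continuum model of acetonitrile at B3LYP-D3(BJ)/def2-SVP, in electronic energy, raises the barrier, counted from the separated molecules, by 1.5 kcal/mol. For toluene, going from the gas phase to the SMD (solvation model based on density) continuum model of toluene at B3LYP-D3(BJ)/def2-SVP, in electronic energy, raises the barrier, counted from the separated molecules, by 1.5 kcal/mol.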